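Which bonds change in `O=[C:7]=[CH:8]F.C1[CH:1]=[CH:2]1>>O=[C:7]1[C@H:8](F)[C@H:2]2C[C@@H:1]12`, and where does the barrier of this step stand among the steps of its class? In the ketene `O=[C:7]=[CH:8]F`, C7 carries the oxygen by a double bond and is double-bonded to C8, which bears one fluorine and one hydrogen. In cyclopropene, `C1[CH:1]=[CH:2]1`, C1 and C2 each bear one hydrogen and are joined by the double bond of a three-membered ring, whose third atom is a methylene carbon. The step drawn here, read from left to right, is a [2+2] cycloaddition of a ketene with an alkene to a cyclobutanone. Two bonds form between the two molecules: C8-C2 joins the fluorine-bearing carbon to one alkene carbon, and C7-C1 joins the central ketene carbon to the other. C8-C7 drops to a single bond and C1-C2 drops to a single bond. In `O=[C:7]1[C@H:8](F)[C@H:2]2C[C@@H:1]12` the new four-membered ring of C7, C8, C2 and C1 shares C1-C2 with the three-membered ring, and C7 is now a ketone carbon. On geometries from B3LYP-D3(BJ)/def2-SVP throughout: electronic energies in the gas phase, with barriers from the separated molecules. This step's barrier reads 4.7 kcal/mol at B3LYP-D3(BJ)/def2-SVP and 6.1 kcal/mol at B3LYP-D3(BJ)/def2-TZVP, a move by +1.4 kcal/mol. Of its class 76 steps are computed alike: for them that move has a median of +2.8 kcal/mol, and eight of ten lie between +2.0 kcal/mol and +4.0 kcal/mol: this step lies under the lower end of that span. The barrier at B3LYP-D3(BJ)/def2-TZVP of a next step computed alike is estimated by its barrier at B3LYP-D3(BJ)/def2-SVP with the class's median added, give or take 1.2 kcal/mol: eight of ten or more of the counted steps lay inside. This step's own two misses: 1.4 kcal/mol with nothing added, 1.4 kcal/mol with the median added (7.5 kcal/mol against 6.1 kcal/mol); the second is outside the allowance. This step is one of the 76 steps counted.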